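Let us start at the reactant end of the path, where you have two separate molecules and every bond is still as drawn. One partner is `C/[N+:1]([CH2-:5])=[CH:2]\C#N`. Look at N1: it carries the positive formal charge, a methyl group, and two carbon neighbours. One neighbour is C5, a methylene end with the negative formal charge. The other is C2, which bears one hydrogen and the cyano group. The second partner is `CC(=O)O[CH:4]=[CH2:6]`. Here C4 holds the acetoxy group through oxygen, and C6 is the plain methylene end of the double bond.

Now look at the product, `CC(=O)O[C@@H:4]1[C@@H:2](C#N)[N:1](C)[CH2:5][CH2:6]1`. What has happened? A five-membered ring has closed, made of one nitrogen and four carbons. Two bonds form: C2-C4 is a new bond, and C5-C6 is a new bond. C4-C6 drops to a single bond, and so does N1-C2. The cyano group and the acetoxy group end up on neighbouring ring carbons, and the shape of the transition state that leads there is exo.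

That leaves you with questions that the drawings cannot settle. How high is the barrier? Where on the path does the transition state lie? How do the two new bonds stand at a given point of the path? Does the path pause anywhere between the two ends?

Two conventions, said once. For the energies, the level is B3LYP-D3(BJ)/def2-SVP in the gas phase and the energies are given in electronic energy, unless something else is named; a barrier is counted from the complex of the two partners. For the bonds, by bond order is meant the Wiberg bond order in the IAO basis, by charge the IAO charge.

How high is the climb, then? The calculation finds a barrier of 4.1 kcal/mol in electronic energy above the complex of the two partners at B3LYP-D3(BJ)/def2-SVP in the gas phase. On the same geometries, a second method yields a barrier of 6.1 kcal/mol in electronic energy above the complex of the two partners at ωB97M-V/def2-TZVP//B3LYP-D3(BJ)/def2-SVP in the gas phase.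

Where is the top? In the computed path, the transition state comes at 32% of the stretch of the path in which the bonds change. How does that rank? Judged by how far the bond changes have come, the transition state is early.

Walk on past the top and stop near the middle of the stretch. Keep your eyes on the two carbon-carbon contacts and on the energy: at 51% of the stretch of the path in which the bonds change the electronic energy at B3LYP-D3(BJ)/def2-SVP in the gas phase is 0.1 kcal/mol below the complex of the two partners, with C2-C4 at 2.33 Å (bond order 0.42), C5-C6 at 2.05 Å (0.60).

Where does each contact pass the midpoint of its own change? For one of them, C5-C6 reaches half of its change at 45% of the stretch of the path in which the bonds change. For the other, C2-C4 reaches half of its change at 56% of that stretch.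

Is there a resting place along the way? The path has a single stage.

What remains is the far end of the stretch. Look once again at the same two distances, at their bond orders, and at the energy of the closed ring: at 100% of the stretch of the path in which the bonds change the electronic energy at B3LYP-D3(BJ)/def2-SVP in the gas phase is 38.0 kcal/mol below the complex of the two partners, with C2-C4 at 1.77 Å (bond order 0.84), C5-C6 at 1.56 Å (0.98).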